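`c1ccc([CH:6]=[N+:8]=[N-:3])cc1.c1cc([C:1]#[CH:7])ccn1`

Both reactions share the alkyne `[CH:7]#[C:1]c1ccncc1` and a diazo unit in which C6 is joined to N8 and N8 to N3. In each reaction, C6-C7 forms and N3-C1 forms in the same step, with C7 the terminal alkyne carbon and C1 the carbon that carries the pyridine ring, so a ring of five atoms closes. C6-N8 drops to a single bond, and C7-C1, a triple bond in the alkyne, is a double bond in the ring. The phenyl member is drawn as `c1ccc([CH:6]=[N+:8]=[N-:3])cc1.c1cc([C:1]#[CH:7])ccn1>>c1ccc([C@@H:6]2[N:8]=[N:3][C:1](c3ccncc3)=[CH:7]2)cc1`, and the dimethylcarbamoyl member as `CN(C)C(=O)[CH:6]=[N+:8]=[N-:3].c1cc([C:1]#[CH:7])ccn1>>CN(C)C(=O)[C@H:6]1[N:8]=[N:3][C:1](c2ccncc2)=[CH:7]1`.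

The one change is the group on C6, an atom that gains a bond: `[N-:3]=[N+:8]=[CH:6]c1ccccc1` carries a phenyl ring there, `CN(C)C(=O)[CH:6]=[N+:8]=[N-:3]` a dimethylcarbamoyl group. What does this exchange on a reacting carbon do to the barrier? Which new bond has come further at each transition state, and what charge sits on C6?

The level is ωB97M-V/def2-TZVP//B3LYP-D3(BJ)/def2-SVP in the gas phase, the energies are given in electronic energy and a barrier is counted from the separated molecules, unless something else is named. With that convention, from the phenyl member to the dimethylcarbamoyl member the barrier in electronic energy above the separated molecules at ωB97M-V/def2-TZVP//B3LYP-D3(BJ)/def2-SVP in the gas phase goes up by 4.6 kcal/mol, from 14.9 kcal/mol to 19.5 kcal/mol.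

At each transition state the reacting atoms form a ring of five atoms, and in the dimethylcarbamoyl member the carbonyl group on C6 is s-trans. The charges are IAO charges and the bond orders are of Wiberg's kind, in the IAO basis, at B3LYP-D3(BJ)/def2-SVP. The new bond at the carbon bearing the group is C6-C7, and its partner at the other end of the ring is N3-C1. In the calculation, at the transition state of the phenyl member, C6-C7 is further along than N3-C1. For the second structure, at the transition state of the dimethylcarbamoyl member, N3-C1 is less advanced than C6-C7. Where on the path do these structures stand? The transition state is early in both members.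

How far has each new bond come, and what do the charges on the other reacting atoms show? The two members are about the same in the share of its change in bond order that C6-C7 has made, the share of its change in bond order that N3-C1 has made, the charge on N3, the charge on C7 and the charge on C1, all at the transition state. C6 itself carries the exchanged group, and there the charge on C6 at the transition state of the phenyl member, -0.11 e, is more positive than that at the transition state of the dimethylcarbamoyl member, -0.16 e.

Where does each step end? Both paths arrive at a five-membered ring, and the reaction energy in electronic energy between the separate, relaxed molecules of the two sides at ωB97M-V/def2-TZVP//B3LYP-D3(BJ)/def2-SVP in the gas phase for the phenyl member, -54.0 kcal/mol, is lower than that for the dimethylcarbamoyl member, -51.3 kcal/mol.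

One comparison of barriers remains. The barrier in electronic energy above the separated molecules at B3LYP-D3(BJ)/def2-SVP in the gas phase for the dimethylcarbamoyl member, 14.3 kcal/mol, is higher than that for the phenyl member, 11.4 kcal/mol.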